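`C=C/[CH:5]=[N+:3](/C)[CH2-:6].CS[C:4]#[CH:7]>>C=C[C@H:5]1[N:3](C)[CH2:6][C:4](SC)=[CH:7]1`

`C=C/[CH:5]=[N+:3](/C)[CH2-:6].CO[C:4]#[CH:7]>>C=C[C@H:5]1[N:3](C)[CH2:6][C:4](OC)=[CH:7]1`

Taken from left to right as drawn, the one reaction is a 1,3-dipolar cycloaddition of an azomethine ylide to an alkyne and so is the other.

The single change from the methylthio member to the methoxy member is the group on C4: a methylthio group in the one, a methoxy group in the other. On the left-hand side of each member stand two separate molecules. One is the azomethine ylide, an open chain in which N3 carries a formal positive charge and a methyl group; N3 is double-bonded to C5, which bears a vinyl group, and single-bonded to C6, a methylene end with a formal negative charge. The other is the alkyne, with C4 triply bonded to C7, and C7 bearing hydrogen. On the right-hand side of each member stands one neutral molecule, a five-membered ring of N3, C5, C7, C4 and C6. That side has two new bonds, C5-C7 and C6-C4, each joining an atom of the ylide to an atom of the alkyne. No pair of bonded atoms comes apart. C5-N3 drops to a single bond, C7-C4 is a double bond on the right-hand side, and the formal charges on N3 and C6 are gone. The changed group is bound directly to C4, an atom whose bonds change: on the left-hand side it stands at the end of the triple bond, on the right-hand side on the ring carbon joined to C6 and double-bonded to C7.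

Two reaction energies within 1.0 kcal/mol of each other are too close to call; otherwise the more negative one is named as the lower; the structures of reactants and products were optimised once, at B3LYP-D3(BJ)/def2-SVP, and both levels use them; what is compared throughout is the electronic reaction energy in the gas phase; right-hand side less left-hand side, taken between the separate, relaxed molecules of the two sides: that is either member's reaction energy.

Taken at M06-2X/def2-TZVP, the reaction energy is -78.7 kcal/mol in the methylthio member's case and -86.8 kcal/mol in the methoxy member's, so that the methoxy member lies 8.1 kcal/mol lower.

The reaction energies at ωB97M-V/def2-TZVP are -84.7 kcal/mol (the methylthio member) and -93.3 kcal/mol (the methoxy member): the methoxy member is lower in reaction energy by 8.6 kcal/mol.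

The difference, the methoxy member's reaction energy less the methylthio member's, is itself a reaction energy: that of a formal exchange, the methoxy member's reaction run forwards and the methylthio member's run backwards.

The methylthio member's reaction energy shifts by -6.0 kcal/mol between M06-2X/def2-TZVP and ωB97M-V/def2-TZVP; the methoxy member's shifts by -6.5 kcal/mol; the difference between the two changes by 0.5 kcal/mol, from -8.1 kcal/mol to -8.6 kcal/mol.

In this class, where 545 pairs of 374 reactions are counted, the median shift of a reaction energy is 5.4 kcal/mol in size, the median change of a difference 0.3 kcal/mol; eight in ten differences change by 0.9 kcal/mol or less; a lower member is named at M06-2X/def2-TZVP in 467 pairs; at ωB97M-V/def2-TZVP that member stays lower in 461, gives way in none, and the call is too close in 6; that count includes this pair.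

Given a further pair from this class, take the difference at ωB97M-V/def2-TZVP to be its value at M06-2X/def2-TZVP: within 0.9 kcal/mol of that value eight times out of ten; of the 467 ranked pairs the ranking survives in 461; one reaction energy alone shifts by 5.4 kcal/mol in the median, at least double the 0.3 kcal/mol of a difference; what is measured is the change of level, not the error of either level.

Carried over unchanged, this pair's difference would be off by 0.5 kcal/mol, within the 0.9 kcal/mol allowed; the methoxy member stays the lower member, at M06-2X/def2-TZVP and at ωB97M-V/def2-TZVP.

How often such an estimate holds was counted on some computed cases of the class; for further cases it may hold less often.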